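Study notes on a hydrogen addition with ring opening. The forecaster could see no computed number, neither an energy nor a length. It could see the structures, the bonds that change, the level and the medium. The reaction as drawn is `N1[N:2]([N:1]=[CH2:5])[CH2:3]1.[H][H]>>N(/[N:2]=[N:1]/[CH3:5])[CH3:3]`. Partner A is `[H][H]`, which bears Ha and Hb, and partner B is `[CH2:5]=[N:1][N:2]1[CH2:3]N1`, which bears N1, N2, C3 and C5.

Reading the drawing: partner B holds a three-membered ring of N2, C3 and one further nitrogen that carries no label. N2 also bears N1, and N1 is doubly bonded to C5. Partner A is a bare hydrogen molecule. Across the arrow, C3-Ha and C5-Hb form, and Ha-Hb and C3-N2 break. C5-N1 drops to a single bond and N2-N1 rises to a double bond. C3 and C5 both end as methyl groups. At the transition state the reacting atoms form a ring of six atoms: C3, Ha, Hb, C5, N1 and N2.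

The forecaster pictured one concerted addition of dihydrogen, with the ring opening in the same event. It reasoned that dihydrogen would be costly to add, with a strong nonpolar bond to break and two separated carbons to bridge. The forecaster argued that two things would lower the cost: C3-N2 should break cheaply, and the product should gain a nitrogen-nitrogen double bond. It concluded that the step should be strongly exothermic and that this would keep the barrier below that of a plain addition of dihydrogen to an imine. From that balance the forecaster inferred a single figure for the barrier. The two forming carbon-hydrogen bonds were expected to be partly made and unequal at the transition state. The forecaster reasoned that C3-Ha should be the more advanced since C3 would be losing its ring partner, while C5-Hb should trail slightly. It judged that strong exothermicity set against a high intrinsic cost should place the transition state centrally.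

Now the calculation. Barriers are counted from the separated molecules; unless something else is named they are given in electronic energy, in the gas phase, at ωB97M-V/def2-TZVP//B3LYP-D3(BJ)/def2-SVP. The saddle point has a single imaginary frequency of 1297i cm-1. How high does it stand? A first figure is a 43.7 kcal/mol barrier in electronic energy above the separated molecules at B3LYP-D3(BJ)/def2-SVP in the gas phase. Where does that energy go? The electronic distortion energy of partner B at B3LYP-D3(BJ)/def2-SVP in the gas phase, 42.5 kcal/mol, is larger than that of partner A, 10.3 kcal/mol. The 10.3 kcal/mol of electronic energy to distort partner A, the 42.5 kcal/mol of electronic energy to distort partner B and the electronic interaction energy of -9.1 kcal/mol between them add up to the barrier of 43.7 kcal/mol in electronic energy above the separated molecules at B3LYP-D3(BJ)/def2-SVP in the gas phase. On the frontier orbitals, the gap from the HOMO of partner B to the LUMO of partner A at B3LYP-D3(BJ)/def2-SVP, 8.4 eV, is smaller than the gap from the HOMO of partner A to the LUMO of partner B at B3LYP-D3(BJ)/def2-SVP, 10.8 eV. The figure for this step is a 51.0 kcal/mol barrier in electronic energy above the separated molecules at ωB97M-V/def2-TZVP//B3LYP-D3(BJ)/def2-SVP in the gas phase. The blind forecast of 38.0 kcal/mol for the barrier in electronic energy above the separated molecules at ωB97M-V/def2-TZVP//B3LYP-D3(BJ)/def2-SVP in the gas phase came out 13.0 kcal/mol too low.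

Geometry next. The hydrogen pair starts with Ha-Hb at 0.76 Å at the reactant end of the path and reaches Ha-Hb at 0.95 Å at the transition state. The ring bond shows C3-N2 at 1.45 Å at the reactant end of the path and then C3-N2 at 1.79 Å at the transition state. For scale on the carbon-hydrogen bonds, the finished bond on C3 has C3-Ha at 1.11 Å at the product end of the path, and the saddle point has C3-Ha at 1.57 Å at the transition state. The forecast of 1.45 Å for C3-Ha came out 0.12 Å too short. The bond on C5 has C5-Hb at 1.10 Å at the product end of the path, and the saddle point has C5-Hb at 1.54 Å at the transition state. The forecast of 1.60 Å for C5-Hb came out 0.06 Å too long, which counts as a hit.

Bond orders and charges come in here: the charges are IAO charges and the bond orders are of Wiberg's kind, in the IAO basis, at B3LYP-D3(BJ)/def2-SVP. For the carbon-hydrogen pair, the bond order of C3-Ha at the transition state, 0.37, and that of C5-Hb, 0.39, are about the same. For the other pair, the bond order of Ha-Hb at the transition state, 0.51, and that of C3-N2, 0.50, are about the same. On the nitrogen side the calculation has a bond order of 1.43 for C5-N1 at the transition state and a bond order of 1.41 for N2-N1. For charge, I note C3 with a charge of -0.06 e at the reactant end of the path and C3 with a charge of -0.14 e at the transition state. On the other carbon I note C5 with a charge of -0.11 e at the reactant end of the path and C5 with a charge of -0.16 e at the transition state.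

What moves in the imaginary mode? Ha-Hb makes up 35% of the stretching of the four forming and breaking bonds in the imaginary mode, and C3-Ha makes up 34% of the stretching of the four forming and breaking bonds in the imaginary mode. C5-Hb makes up 29% of the stretching of the four forming and breaking bonds in the imaginary mode, and C3-N2 makes up 2% of the stretching of the four forming and breaking bonds in the imaginary mode.

How far has each bond come? C3-Ha has covered 39% of the way to its product bond order at the transition state, and C5-Hb has covered 41% of the way to its product bond order. C5-Hb and C3-Ha are about equally far along at the transition state, and along the path C5-Hb and C3-Ha change together. Ha-Hb has covered 49% of the way to its product bond order at the transition state, and C3-N2 has covered 48% of the way to its product bond order. In the optimised structure, at the transition state, Ha-Hb and C3-N2 are about equally far along. The path runs in one stage, and the four forming and breaking bonds have made 44% of their change in bond order on average at the transition state. The blind forecast that the transition state would be central holds: the transition state is central.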